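How high is the barrier when one ring of this molecule swings through the plane of its neighbour? Turn to the drawing and find the named atoms.

`C1C(CCN(C1)[C@@H](C1CC1)C)c1[cH:2][c:9]([c:1]2[CH2:10]NC(=O)N(c2c1)c1c(Cl)cccc1Cl)-[c:3]1[cH:8]cc(c[c:7]1[Cl:4])F`

The moving part is the bond C3-C9, which joins a halogenated benzene ring to the fused core. The step is a biaryl-type turn through the plane. That core is a benzene ring fused to a cyclic urea, with a piperidine ring on the carbon beside C2 and a dichlorophenyl group on a urea nitrogen. The neural network potential OrbMol v2 gave the coordinates and energies. What stands at the edges of the turn? Of the four atoms beside the axis, C8 bears a hydrogen, C7 bears a chlorine, C2 bears a hydrogen and C1 belongs to a fused ring. Which atoms have to get past each other? Going through the plane brings C7 past C2 and C8 past C1.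

The forecaster counted the heavy groups around the axis and found the chlorine on the moving ring and the ring methylene on the core, one on each partner. At the start, the forecaster reasoned, neither group could sit comfortably near the opposite ring, and conjugation was too weak to hold them there, so the rings had to stand far from coplanar, yet short of perpendicular, as the small hydrogens on the other edges allowed some relief. The flat form in question looked like the easier planar passage, for the heavy groups never met, although both edges clashed at once. The forecaster judged that the cost of each ortho group passing a hydrogen roughly added, offset by some regained conjugation and by in-plane splaying and bending of the biaryl bond. The fused ring seemed to leave that methylene a little less yielding than a free methyl, although its hydrogens could straddle the plane. The fluorine, the piperidine and the distant dichlorophenyl and cyclopropyl groups counted as spectators or mild buttresses at most. The forecaster settled on a moderate barrier, with the ring turning quickly on this path.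

Now set that reasoning against the calculation, and take the energies first. The scale is gas-phase electronic energy, from the first minimum. The path crosses a saddle point 21.4 kcal/mol above the start. A single initial conformer underlies the barrier. For the barrier the guess was 15.0 kcal/mol, 6.4 kcal/mol too low. The end minus the start is 0.9 kcal/mol, too little to call one the lower.

Turn next to the geometry, and follow the ring across the path. The twist of one ring against the other reads 6° in the transition state, against about 75° in the form it leaves and about 75° in the form it reaches. The forecast of 72° for the twist at the start was about 3° too narrow. Where do the edges meet? Where C7 passes C2, the nearest approach is Cl4···H2 at 2.24 Å. Where C8 passes C1, H8···H10 closes to 1.79 Å at the transition state. What happens at the axis itself? C3-C9 stands at 1.51 Å at the saddle, against 1.49 Å in the form it leaves and 1.49 Å in the form it reaches. The angle C7-C3-C9 reads 127° at the saddle point, against 123° in the form it leaves and 122° in the form it reaches. A second flat form, C7 beside C1, was left out. On the path you have followed, the torsion C7-C3-C9-C1 measures 171° at the transition state. The potential imitates ωB97M-V with def2-TZVPD.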